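How far apart do the two barriers of this step stand when one set of geometries goes through two kinds of calculation, and what do I allow for on a next step of its kind?

Let us take the groups on the reacting atoms as drawn in `C=C([C:9](O)=[O:3])[C:2](C)([CH:1]=C)[NH2:6]>>[H]/[N:6]=[C:2](\C)C(=C)[C:9](O)([OH:3])[CH:1]=C`. In the reactant, C2 bears four groups: a methyl group, the amino nitrogen N6, a vinyl group through its inner carbon C1, and an alkene carbon with a terminal methylene. That alkene carbon also bears the carboxylic acid group, whose carbon C9 holds a hydroxyl group and the carbonyl oxygen O3. H6 is one of the two hydrogens on N6, and O3 bears no hydrogen.

What changes in this step is this: a carbon-carbon bond forms, a hydrogen-oxygen bond forms, a carbon-carbon bond breaks, a hydrogen-nitrogen bond breaks, a carbon-nitrogen single bond becomes a double bond and a carbon-oxygen double bond becomes a single bond; the class of this step holds steps that start from one molecule, taken from a public data set and computed anew, that share one pattern of such changes with it. The sorting looks at the changing bonds and at which of them share an atom, at nothing beyond in the molecule; the members hold up to 10 non-hydrogen atoms.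

Now to the step itself, with those labels. C2 and C9 are both bonded to the alkene carbon, so the vinyl group shifts between two neighbours of that one carbon: C2-C1 breaks and C9-C1 forms. H6 passes from nitrogen to oxygen: N6-H6 breaks and O3-H6 forms. C2-N6 rises to a double bond, and C9-O3 drops to a single bond. At the saddle point the reacting atoms C2, C1, C9, O3, H6 and N6 form a ring of six atoms. The product is new in two places: C2 and N6 make up an imine whose nitrogen bears one hydrogen, and C9 is a carbon with two hydroxyl groups and the vinyl group.

On geometries from B3LYP-D3(BJ)/def2-SVP throughout: electronic energies in the gas phase, with barriers from the minimum at the reactant end of the path. At B3LYP/def2-SVP this step's barrier is 63.1 kcal/mol, at B3LYP-D3(BJ)/def2-SVP 62.3 kcal/mol: a move by -0.8 kcal/mol. That move has a median of -0.8 kcal/mol in its class (60 steps computed alike) and runs from -2.0 kcal/mol to +0.3 kcal/mol in eight of ten: this step lies inside that span. The class's median move, -0.8 kcal/mol, is smaller than the allowance, so it is the allowance that counts; for a next step of this class computed alike, add the class's median to its barrier at B3LYP/def2-SVP and allow 1.2 kcal/mol either way for the barrier at B3LYP-D3(BJ)/def2-SVP: in the class itself that held for eight of ten or more of the steps. This step itself: 63.1 kcal/mol at B3LYP/def2-SVP against 62.3 kcal/mol at B3LYP-D3(BJ)/def2-SVP, 0.8 kcal/mol apart; with the median added 62.3 kcal/mol, 0.0 kcal/mol apart: within the allowance. This step is itself among the 60 steps counted. With the geometries unchanged, a better level, ωB97M-V/def2-TZVP, gives this step a barrier of 70.4 kcal/mol.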